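I start with the ring of reacting atoms, and for that I need the step in front of me: `C[C:4](=[NH:1])[O:3][CH2:7]/[CH:9]=[CH:2]/c1cccc(Cl)c1>>C[C:4]([NH:1][C@@H:2](c1cccc(Cl)c1)[CH:9]=[CH2:7])=[O:3]`. The step drawn here, read from left to right, is a [3,3]-sigmatropic rearrangement of an allylic imidate to an amide (the Overman type). At the saddle point the ring holds six atoms: N1, C4, O3, C7, C9 and C2. I walk along that chain in the reactant. N1 is double-bonded to C4, which carries a methyl group. C4 holds O3, and O3 holds the methylene carbon C7. C7 is joined to C9, and C9 is double-bonded to C2, the carbon bearing the chlorophenyl ring.

Now the product. N1 is bonded to C2, and N1-C2 is the new bond. O3-C7 breaks. C4-O3 rises to a double bond, and N1-C4 drops to a single bond. C7-C9 rises to a double bond, and C9-C2 drops to a single bond. C2 now carries the nitrogen, the chlorophenyl ring and a vinyl group.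

That settles the bonds. Next come the structures behind the energies. The saddle point and the minima on both sides were optimised at B3LYP-D3(BJ)/def2-SVP, and the ring at the saddle point is a chair. What is open? How high is the barrier? What is the reaction energy? How far do those numbers differ from level to level?

The setting, unless another is named: electronic energy, B3LYP-D3(BJ)/def2-SVP, the gas phase, with a barrier measured from the reactant at its lowest located minimum. On these structures the calculation arrives at a 37.3 kcal/mol barrier in electronic energy above the reactant at its lowest located minimum at B3LYP-D3(BJ)/def2-SVP in the gas phase. The step carries a reaction energy of -14.9 kcal/mol in electronic energy between the reactant and the product, each at its lowest located minimum at B3LYP-D3(BJ)/def2-SVP in the gas phase.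

I keep the structures, and a single point on each of them gives a 44.3 kcal/mol barrier in electronic energy above the reactant at its lowest located minimum at M06-2X/def2-TZVP//B3LYP-D3(BJ)/def2-SVP in the gas phase. For the whole step I get a reaction energy of -11.9 kcal/mol in electronic energy between the reactant and the product, each at its lowest located minimum at M06-2X/def2-TZVP//B3LYP-D3(BJ)/def2-SVP in the gas phase. I put that barrier against the reference. With B3LYP-D3(BJ)/def2-SVP as the reference, M06-2X/def2-TZVP//B3LYP-D3(BJ)/def2-SVP gives a barrier, counted from the reactant at its lowest located minimum, that is 7.0 kcal/mol higher, in electronic energy in the gas phase.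

Another single point on each structure gives a 43.9 kcal/mol barrier in electronic energy above the reactant at its lowest located minimum at ωB97X-D/def2-SVP//B3LYP-D3(BJ)/def2-SVP in the gas phase. The step carries a reaction energy of -16.9 kcal/mol in electronic energy between the reactant and the product, each at its lowest located minimum at ωB97X-D/def2-SVP//B3LYP-D3(BJ)/def2-SVP in the gas phase. Same check on the barrier. With B3LYP-D3(BJ)/def2-SVP as the reference, ωB97X-D/def2-SVP//B3LYP-D3(BJ)/def2-SVP gives a barrier, counted from the reactant at its lowest located minimum, that is 6.6 kcal/mol higher, in electronic energy in the gas phase.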